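`CO[C:5]1=[C:9](Cl)[CH2:6][O:1][C:2](=O)[CH2:4]1>>CO[C:5]([C:9](Cl)=[CH2:6])=[CH2:4].O=[C:2]=[O:1]`

`CC(C)(C)[C:5]1=[C:9](Cl)[CH2:6][O:1][C:2](=O)[CH2:4]1>>CC(C)(C)[C:5]([C:9](Cl)=[CH2:6])=[CH2:4].O=[C:2]=[O:1]`

One class holds both reactions shown: taken from left to right as drawn, either one is a retro-hetero-Diels-Alder loss of carbon dioxide from a 3,6-dihydro-2-pyranone to a diene.

The single change between the two structures lies on C5: the methoxy member carries a methoxy group there, the tert-butyl member a tert-butyl group. The left-hand side of each reaction is one molecule with a six-membered ring. That ring runs from C5 through C9, C6, O1, C2 and C4 back to C5, with C5-C9 drawn as a double bond and a carbonyl oxygen on C2. The right-hand side of each reaction is two molecules: an open-chain diene and carbon dioxide. In both reactions C4-C2 and C6-O1 are gone, which opens the ring and parts C2 and its two oxygens from the four carbons C4, C5, C9 and C6. No bond appears between atoms that were unbonded on the left-hand side. C4-C5, C9-C6 and O1-C2 each rise to a double bond, and C5-C9 drops to a single bond. The changed group is bonded to C5 on both sides; in the diene, C5 is an inner carbon joined to C4 and C9. C5 is itself an end of C4-C5 and of C5-C9, and it stands next to C4, an end of the broken C4-C2 bond. C6, an end of the broken C6-O1 bond, is separated from C5 by C9.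

For both members the reaction energy is taken between the separate, relaxed molecules of the two sides, right-hand side less left-hand side; only the kind of energy changes; level and medium stay B3LYP-D3(BJ)/def2-SVP and the gas phase; which member has the lower, that is the more negative, reaction energy is said only for differences above 1.0 kcal/mol; neither kind of energy has structures of its own: structures and harmonic frequencies are those of B3LYP-D3(BJ)/def2-SVP; each free energy is that of ideal gases at 1 atm and 298.15 K; both reactions split one molecule into two; the entropy gained with the new free motion enters only the free energy, with a minus sign.

For the reaction energy in electronic energy the calculation returns -1.4 kcal/mol for the methoxy member and 3.2 kcal/mol for the tert-butyl member: the methoxy member is lower in reaction energy by 4.6 kcal/mol.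

The methoxy member has a reaction energy of -15.6 kcal/mol in free energy, the tert-butyl member one of -11.3 kcal/mol: the methoxy member is lower in reaction energy by 4.3 kcal/mol.

Subtracting the methoxy member's reaction energy from the tert-butyl member's gives the energy of a formal exchange: the tert-butyl member's reaction forwards, the methoxy member's backwards.

Between electronic energy and free energy the shifts in reaction energy are -14.2 kcal/mol for the methoxy member, -14.5 kcal/mol for the tert-butyl member; that takes the difference from +4.6 kcal/mol to +4.3 kcal/mol: a change of 0.3 kcal/mol.

For this class the count runs over 300 pairs, which draw on 247 reactions: the median shift of a reaction energy is 14.4 kcal/mol in size, the median change of a difference 0.5 kcal/mol; eight in ten differences change by 1.2 kcal/mol or less; a lower member can be named in electronic energy in 215 pairs: in free energy the same member is lower in 176, the other in 1, and the call is too close in 38; this pair is part of that count.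

Looking ahead to the next pair of this class, take the difference in free energy to be its value in electronic energy: within 1.2 kcal/mol of that value eight times out of ten; of the 215 ranked pairs the ranking survives in 176; for a single reaction energy the median shift is 14.4 kcal/mol, two times the difference's 0.5 kcal/mol or more; the 1.2 kcal/mol reflects how the differences scatter, not how accurate the harmonic treatment is.

For this pair the rule is off by 0.3 kcal/mol, a miss within the 1.2 kcal/mol that covers eight pairs in ten; in electronic energy as in free energy, the lower reaction energy belongs to the methoxy member.

How often such an estimate holds was counted on some computed cases of the class; for further cases it may hold less often.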